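`C1CC1[N+:2](=[CH2:4])[O-:1].N#CC[C:7]#[CH:3]>>N#CC[C:7]1=[CH:3][CH2:4][N:2](C2CC2)[O:1]1`

`C1CC1[N+:2](=[CH2:4])[O-:1].FC(F)[C:7]#[CH:3]>>FC(F)[C:7]1=[CH:3][CH2:4][N:2](C2CC2)[O:1]1`

As drawn, from left to right, either reaction is a 1,3-dipolar cycloaddition of a nitrone to an alkyne.

Same in both members: the nitrone has a cyclopropyl ring on N2, which carries the formal positive charge, while O1 carries the formal negative charge, and N2 is double-bonded to the methylene carbon C4. Its partner in each case is a terminal alkyne: C3 is the end carbon with its hydrogen, and C7 is the inner carbon with a substituent. Two bonds form, C4-C3 and O1-C7, and no bond breaks. C4-N2 drops to a single bond, and C3-C7 drops to a double bond. O1, N2, C4, C3 and C7 end up in a ring of five atoms, with the cyclopropyl ring on N2 and the double bond between C3 and C7.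

What differs is the one group on C7. In the cyanomethyl member it is a methylene carbon bearing a cyano group; in the difluoromethyl member it is a carbon bearing two fluorines and one hydrogen. In both, the group sits directly on an atom that gains a bond. Each product is the five-membered ring with its member's group on C7, right beside O1.

Each structure is the one optimised in the gas phase, with the solvent model added by a single-point calculation; the barriers are given in electronic energy, all of them at B3LYP-D3(BJ)/def2-SVP; a gap is called only where it is larger than 1.0 kcal/mol; the zero of both barriers is the separated molecules.

The cyanomethyl member's barrier stands at 5.4 kcal/mol and the difluoromethyl member's at 3.3 kcal/mol in the gas phase; the gap is 2.1 kcal/mol, and the lower barrier is the difluoromethyl member's.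

The barriers in a conductor-like polarizable continuum model of toluene are 7.6 kcal/mol for the cyanomethyl member and 5.1 kcal/mol for the difluoromethyl member; the gap is 2.5 kcal/mol, and the lower barrier is the difluoromethyl member's.

The cyanomethyl member's barrier moves by +2.2 kcal/mol from the gas phase to the conductor-like model of toluene, the difluoromethyl member's by +1.8 kcal/mol: the gap (the difluoromethyl member's barrier less the cyanomethyl member's) goes from -2.1 kcal/mol to -2.5 kcal/mol and so moves by 0.4 kcal/mol.

Taking the counted pairs of the class together, 334 pairs of 339 reactions, the sizes of the moves have these medians: 2.2 kcal/mol for a barrier, 0.2 kcal/mol for a gap; for eight of ten gaps the move is 0.5 kcal/mol or less; the order that is called in the gas phase, in 224 pairs, stands in the conductor-like model of toluene in 210, is turned round in none and is too close to call in 14; the count takes in this pair too.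

Turning to a further pair of the class, take the gap in the gas phase as the estimate of the gap in the conductor-like model of toluene, usually to within 0.5 kcal/mol; against a gap's 0.2 kcal/mol, a barrier's own median move is 2.2 kcal/mol: twice as much or more; what is counted is what the change of medium does to a pair's gap, not the error of the continuum model.

This pair's own move of the gap, 0.4 kcal/mol, lies within the 0.5 kcal/mol that covers eight cases of ten; and the order stands: the lower barrier is the difluoromethyl member's in the gas phase and in the conductor-like model of toluene.

How often such an estimate holds was counted on some computed cases of the class; for further cases it may hold less often.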